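Which bonds change in `COC[C:2](=[O:8])[CH2:7][B:5](C)C>>COC[C:2]([O:8][B:5](C)C)=[CH2:7]`, and how high is the barrier of this step?

The bond to be made is B5-O8, and the bond to be broken is B5-C7. The step drawn here, read from left to right, is a 1,3-shift of boron from carbon to oxygen in an alpha-boryl ketone.

Let us go through the drawing slowly, starting on the left. The reactant `COC[C:2](=[O:8])[CH2:7][B:5](C)C` is a ketone: C2 carries a double bond to O8, and its two further neighbours are both carbons. One of them is C7. The other is the methylene carbon of a methoxymethyl group. C7 is a methylene carbon with two hydrogens, and it lies between C2 and B5. The boron atom B5 has three neighbours in the reactant: C7 and two methyl groups. O8 has a single neighbour, C2. Neither structure holds a ring, and the two structures are isomers.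

The labelled atoms form a chain that runs B5, C7, C2, O8. At one end of that chain, B5-C7 breaks, and B5-O8 forms between the two ends. Inside the chain, C7-C2 rises to a double bond and C2-O8 drops to a single bond. The methoxymethyl group and the two methyl groups on B5 stand on no bond that changes.

The product `[CH2:7]=[C:2](COC)[O:8][B:5](C)C` has a new B5-O8 bond and a new double bond between C7 and C2. O8 now bears C2 and B5, B5 bears O8 and its two methyl groups, and C7 is a methylene end.

Electronic energies in the gas phase, barriers from the reactant at its lowest located minimum; both levels on geometries from B3LYP-D3(BJ)/def2-SVP. This step's barrier reads 11.1 kcal/mol at B3LYP-D3(BJ)/def2-SVP and 9.0 kcal/mol at ωB97M-V/def2-TZVP, a move by -2.1 kcal/mol. Its class, 64 steps computed alike, has a median of -1.8 kcal/mol for that change, with eight of ten from -2.7 kcal/mol to -0.8 kcal/mol: this step lies inside that span. The barrier at B3LYP-D3(BJ)/def2-SVP with the class's median added came within 1.0 kcal/mol of the barrier at ωB97M-V/def2-TZVP in eight of ten or more of these steps: allow for as much on a next step of the class. For this step too the sum came within the allowance: 9.3 kcal/mol, 0.3 kcal/mol from its barrier at ωB97M-V/def2-TZVP; without the median added the miss is 2.1 kcal/mol; this step is itself among the 64 steps counted.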